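On the diene `C/[CH:9]=[CH:2]/[CH:1]=[CH:7]/CO`, the end carbon C9 carries a methyl group and the other end carbon C7 carries a hydroxymethyl group; the two inner carbons, C2 and C1, carry one hydrogen each and no substituent. Both double bonds, between C9 and C2 and between C1 and C7, are drawn trans, and C1-C2 is the single bond between them. The partner `FC(F)(F)[CH:6]=[O:4]` is trifluoroacetaldehyde: its carbonyl carbon C6 carries a trifluoromethyl group and one hydrogen, and its carbonyl oxygen is O4. The step as drawn is `C/[CH:9]=[CH:2]/[CH:1]=[CH:7]/CO.FC(F)(F)[CH:6]=[O:4]>>C[C@H:9]1[CH:2]=[CH:1][C@@H:7](CO)[C@@H:6](C(F)(F)F)[O:4]1`. The step drawn here, read from left to right, is a hetero-Diels-Alder reaction of a diene with a heterodienophile. Two bonds form, both between the partners: C7-C6 joins the hydroxymethyl-bearing end of the diene to the carbonyl carbon, and C9-O4 joins the methyl-bearing end to the carbonyl oxygen. Within the diene, C7-C1 drops to a single bond, C2-C9 drops to a single bond, and C1-C2 rises to a double bond. In the aldehyde, C6-O4 drops to a single bond. The hydroxyl group and the three fluorines take part in none of these changes. What is new in the product `C[C@H:9]1[CH:2]=[CH:1][C@@H:7](CO)[C@@H:6](C(F)(F)F)[O:4]1` is a six-membered ring of five carbons and one oxygen, with its one double bond between C1 and C2. C9 now bears the methyl group and O4, C7 bears the hydroxymethyl group and C6, and C6 bears the trifluoromethyl group and O4; all three are drawn as defined stereocentres. The reacting atoms form a ring of six atoms at the saddle point, and the transition state is endo. Gas phase, electronic energies, barriers from the separated molecules; the geometries come from B3LYP-D3(BJ)/def2-SVP. This step's barrier reads 14.7 kcal/mol at B3LYP/def2-SVP and 5.6 kcal/mol at B3LYP-D3(BJ)/def2-SVP, a move by -9.1 kcal/mol. Eight of ten of the 638 steps of its class computed alike show a move between -8.9 kcal/mol and -6.0 kcal/mol, with a median of -7.2 kcal/mol: this step lies under the lower end of that span. A next step of this class computed alike: its barrier at B3LYP/def2-SVP plus the class's median, give or take 1.7 kcal/mol, is what to expect at B3LYP-D3(BJ)/def2-SVP: it held in eight of ten or more of these steps. Held against this step: the sum, 7.5 kcal/mol, lies 1.9 kcal/mol from the barrier at B3LYP-D3(BJ)/def2-SVP, 5.6 kcal/mol: outside the allowance.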